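The question set here is how the azide and the alkene of this step combine along the reaction path, drawn as `Fc1c(F)c(F)c([N:4]=[N+:1]=[N-:7])c(F)c1F.C[C:2](C)=[CH:5]CC#N>>C[C:2]1(C)[N:4](c2c(F)c(F)c(F)c(F)c2F)[N:1]=[N:7][C@@H:5]1CC#N`.

At the reactant end of the path the azide is `Fc1c(F)c(F)c([N:4]=[N+:1]=[N-:7])c(F)c1F` and the alkene is `C[C:2](C)=[CH:5]CC#N`. The step drawn here, read from left to right, is a 1,3-dipolar cycloaddition of an azide to an alkene.

In the azide, a chain of three nitrogen atoms runs N4, N1, N7. N4 is the atom bonded to the aromatic ring, and that ring carries five fluorine atoms. N1, in the middle of the chain, has the formal positive charge, and N7, at the open end, has the formal negative charge. In the alkene, C2 and C5 share the double bond. C2 carries two methyl groups. C5 carries one hydrogen and a methylene group that bears the cyano group.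

The drawing of the product names the bonds to follow. Two bonds form: N4-C2 and N7-C5. The product holds a ring of five atoms, in the sequence C2, N4, N1, N7, C5. N4-N1 drops to a single bond, and C2-C5 drops to a single bond. The fluorinated ring stays on N4 in the product, C2 keeps both methyl groups, and C5 keeps the methylene group with its cyano group.

The path itself comes next. What follows is electronic energy at B3LYP-D3(BJ)/def2-SVP in the gas phase, with each barrier counted from the complex of the two partners, wherever nothing else is named. Bond orders are Wiberg bond orders in the IAO basis. Along the path the bonds change in one stage.

The atoms to look at are N4 with C2, and N7 with C5. 26% of the way along the stretch of the path in which the bonds change, the electronic energy at B3LYP-D3(BJ)/def2-SVP in the gas phase lies 18.0 kcal/mol above the complex of the two partners; N4-C2 measures 2.36 Å (bond order 0.15), N7-C5 measures 2.25 Å (0.22).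

Where does the transition state lie along this stretch? 41% of the stretch of the path in which the bonds change lies before the transition state.

How high is the barrier there? The calculation gives a barrier that comes to 19.8 kcal/mol in electronic energy above the complex of the two partners at B3LYP-D3(BJ)/def2-SVP in the gas phase. Beside it stands a barrier that comes to 24.6 kcal/mol in electronic energy above the complex of the two partners at ωB97M-V/def2-TZVP//B3LYP-D3(BJ)/def2-SVP in the gas phase.

Is the transition state early or late? Early or late is judged here by the bond orders: on average the two forming bonds have come 36% of their way at the transition state (early under 40%, late over 60%), which makes it early; the place on the way, in per cent of the stretch, is a second measure.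

The bonds to look at next are N4-C2 and N7-C5. 74% of the way along the stretch of the path in which the bonds change, the electronic energy at B3LYP-D3(BJ)/def2-SVP in the gas phase lies 8.0 kcal/mol above the complex of the two partners; N4-C2 measures 1.95 Å (bond order 0.60), N7-C5 measures 1.66 Å (0.84). From the point at 74% of that stretch the energy has 23.8 kcal/mol yet to fall to the minimum at the product end of the path. The step has a reaction energy that comes to -15.8 kcal/mol in electronic energy between the minima at the two ends of the path at B3LYP-D3(BJ)/def2-SVP in the gas phase.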